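How high is the barrier to the step below? Here it is as drawn: `o1nc(-c2ccc(c(F)c2)Cl)nc1CSc1nc([c:5]c(OC[CH:2]=[CH2:4])n1)CC>>C(C)c1[c:5]2[C@H:2]([CH2:4])COc2nc(SCc2onc(-c3cc(F)c(Cl)cc3)n2)n1`

As drawn, the step is a closure of a five-membered ring by an aryl radical onto an allyl group.

Read the left side. C5 is a ring carbon of the pyrimidine and carries the unpaired electron. One neighbour of C5 bears the ethyl group, the other bears the oxygen of the allyl group. That oxygen holds a methylene carbon joined to the alkene carbons C2 and C4. C2 is the inner alkene carbon and C4 the terminal one.

On the right, C5 is bonded to C2. The product holds a new five-membered ring, fused to the old one, with the oxygen as one of its members. One bond forms, C2-C5, and none breaks. C4-C2 becomes single, and the unpaired electron sits on C4, a methylene end.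

Two things are open. How far apart are C2 and C5 in the transition structure? What has happened to the alkene bond there?

In the reactant the alkene bond shows C4-C2 measuring 1.32 Å at the reactant end of the path. The transition state has C4-C2 measuring 1.35 Å at the saddle, with C2-C5 at 2.28 Å at the saddle. The product has C4-C2 at 1.48 Å at the end of the path, with C2-C5 measuring 1.52 Å in the path's last minimum.

Now the energies: barriers count from the reactant-side minimum, in gas-phase electronic energy. OrbMol v2 (a neural network potential) yielded geometries and energies. Closing the ring costs a 3.4 kcal/mol barrier. And where does the step finish? The closure carries a -33.8 kcal/mol reaction energy, from the first minimum to the last. The path started from one initial conformer. The potential mimics ωB97M-V/def2-TZVPD.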